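Question: how high is the barrier when `C/[CH:7]=[CH:4]/[CH:8]=[CH:5]/Cl` and `[CH2:2]=[CH:6]C(=O)C(F)(F)F` combine to `C[C@H]1C=C[C@@H](Cl)C[C@H]1C(=O)C(F)(F)F`, how long are the two new bonds at the transition state, and where on the path does that state lie?

The forecaster thought of a ring closure in which both new bonds are made in one event. The forecaster reasoned that the trifluoroacetyl group on C6 pulls electrons out of the alkene and that C2 would be its reactive end. The methyl group on C7 was thought to push electrons into the four-carbon chain. With such a pairing the barrier should come out below that of a pair without these groups. The forecaster argued that C5-C2 would close ahead of the other bond, since C2 carries only hydrogen atoms. It reasoned that C7-C6 would trail, since C7 carries the methyl group and C6 the trifluoroacetyl group. The forecaster concluded that the transition state would be early, with the four-carbon chain expected to be only slightly bent out of its resting shape.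

Now the structures as drawn. In the labelled reaction `C/[CH:7]=[CH:4]/[CH:8]=[CH:5]/Cl.O=C(C(F)(F)F)[CH:6]=[CH2:2]>>C[C@H:7]1[CH:4]=[CH:8][C@@H:5](Cl)[CH2:2][C@H:6]1C(=O)C(F)(F)F`, partner A is `C/[CH:7]=[CH:4]/[CH:8]=[CH:5]/Cl`, which bears C4, C5, C7 and C8, and partner B is `[CH2:2]=[CH:6]C(=O)C(F)(F)F`, which bears C2 and C6. C7-C6 forms and C5-C2 forms, so a six-membered carbocycle results. C4-C8 rises to a double bond. C7-C4, C8-C5 and C6-C2 each drop to a single bond. At the saddle point the reacting atoms form a ring of six atoms, in an endo arrangement, with the carbonyl of the trifluoroacetyl group s-cis to the C6-C2 double bond.

The geometry comes next. The optimised saddle point has C7-C6 at 2.67 Å at the transition state. The forecast of 2.60 Å for C7-C6 was 0.07 Å too short, which counts as a hit. The other new bond is found with C5-C2 at 2.00 Å. For this second distance, the forecast of 2.15 Å for C5-C2 was 0.15 Å too long, which counts as a hit. The motion across the saddle point belongs to a single imaginary frequency of 487i cm-1, and of the stretching of the two forming bonds in the imaginary mode, C5-C2 makes up 92%.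

How far have the bonds come? A convention is needed here: by bond order is meant the Wiberg bond order in the IAO basis, by charge the IAO charge, at B3LYP-D3(BJ)/def2-SVP. By that measure C7-C6 stands at 18% of its change in bond order at the transition state, and C5-C2 stands at 50% of its change in bond order. The electrons have moved between the molecules as well: partner A has given up 0.19 e of charge at the transition state. For the two new bonds as a pair, on average the two forming bonds stand at 34% of their change in bond order at the transition state. Concerning the place of the saddle point on the path, the blind forecast that the transition state would be early holds: the transition state is early.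

Energies remain, and their convention is this: the level is ωB97M-V/def2-TZVP//B3LYP-D3(BJ)/def2-SVP in the gas phase and the energies are given in electronic energy, unless something else is named; a barrier is counted from the separated molecules. The cost of reaching the saddle point can be split between the two molecules: the 18.2 kcal/mol of electronic energy to distort partner A, the 11.9 kcal/mol of electronic energy to distort partner B and the electronic interaction energy of -25.3 kcal/mol between them add up to the barrier of 4.8 kcal/mol in electronic energy above the separated molecules at B3LYP-D3(BJ)/def2-SVP in the gas phase. Beyond the saddle point, the ring closure ends with a reaction energy in electronic energy between the separate, relaxed molecules of the two sides at ωB97M-V/def2-TZVP//B3LYP-D3(BJ)/def2-SVP in the gas phase that comes to -43.3 kcal/mol. For the climb itself the calculation gives a barrier of 12.8 kcal/mol in electronic energy above the separated molecules at ωB97M-V/def2-TZVP//B3LYP-D3(BJ)/def2-SVP in the gas phase. The blind forecast of 12.5 kcal/mol for the barrier in electronic energy above the separated molecules at ωB97M-V/def2-TZVP//B3LYP-D3(BJ)/def2-SVP in the gas phase was 0.3 kcal/mol too low, which counts as a hit.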